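`CC[CH:7]=[N+:2]=[N-:4].COC[C:6]#[CH:9]>>CC[C@H:7]1[N:2]=[N:4][CH:9]=[C:6]1COC`

`CC[CH:7]=[N+:2]=[N-:4].CC(C)[C:6]#[CH:9]>>CC[C@H:7]1[N:2]=[N:4][CH:9]=[C:6]1C(C)C`

The two reactions drawn here belong to one class: read from left to right, each is a 1,3-dipolar cycloaddition of a diazo compound to an alkyne.

The two structures differ at one position: the group on C6 of the alkyne is methoxymethyl in the methoxymethyl member and isopropyl in the isopropyl member. In the methoxymethyl member, a methylene carbon links C6 to the ether oxygen, which carries a methyl group; in the isopropyl member, C6 is bonded to a carbon bearing two methyl groups. The alkyne is terminal in both reactions: C6 is triple-bonded to C9, and C9 carries a hydrogen. The diazo compound is common to both members, with an ethyl group and a hydrogen on C7, a formal positive charge on the central nitrogen N2 and a formal negative charge on the terminal nitrogen N4. In each reaction two bonds form, C7-C6 and N4-C9, joining the ends of the diazo unit to the two alkyne carbons. C6, the atom bearing the varied group, is one end of the new bond C7-C6. C7-N2 drops to a single bond, and C6-C9 is drawn as a double bond in the product. Each product is a neutral five-membered ring of C7, N2, N4, C9 and C6, with a double bond between the two nitrogen atoms and a stereocentre at C7.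

Either member's barrier starts from the separated molecules; the energies at both levels rest on the geometries optimised at B3LYP-D3(BJ)/def2-SVP; at 1.0 kcal/mol or less a gap counts as too close to call; the kind of energy and the medium stay the same throughout: electronic energy, in the gas phase.

At B3LYP-D3(BJ)/def2-SVP the calculation gives 10.3 kcal/mol for the methoxymethyl member and 12.3 kcal/mol for the isopropyl member: the two lie 2.0 kcal/mol apart, and the methoxymethyl member has the lower barrier.

At ωB97M-V/def2-TZVP the barrier is 13.6 kcal/mol for the methoxymethyl member and 15.8 kcal/mol for the isopropyl member, a gap of 2.2 kcal/mol with the methoxymethyl member as the lower.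

The change from B3LYP-D3(BJ)/def2-SVP to ωB97M-V/def2-TZVP moves the methoxymethyl member's barrier by +3.3 kcal/mol and the isopropyl member's by +3.5 kcal/mol; the gap, the isopropyl member's barrier less the methoxymethyl member's, goes from +2.0 kcal/mol to +2.2 kcal/mol: a move of 0.2 kcal/mol.

For the 407 pairs counted in this class, which 380 reactions make up, the same change of level moves a barrier by 3.6 kcal/mol in the median and a pair's gap by 0.4 kcal/mol, sizes without sign; eight of ten gaps move by 1.1 kcal/mol or less; the order that is called at B3LYP-D3(BJ)/def2-SVP, in 282 pairs, stands at ωB97M-V/def2-TZVP in 258, is turned round in 5 and is too close to call in 19; this pair is among those counted.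

When a further pair of the class is taken up, carry the gap over from B3LYP-D3(BJ)/def2-SVP to ωB97M-V/def2-TZVP unchanged and allow 1.1 kcal/mol, which covers eight cases of ten; a single barrier is another matter: its median move, 3.6 kcal/mol, is at least twice the gap's, 0.4 kcal/mol; these numbers are on the change of level alone, not on how true either level is.

With 0.2 kcal/mol, the move of this pair's gap lies within the allowance of 1.1 kcal/mol; and the order stands: the lower barrier is the methoxymethyl member's at B3LYP-D3(BJ)/def2-SVP and at ωB97M-V/def2-TZVP.

How often such an estimate holds was counted on some computed cases of the class; for further cases it may hold less often.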